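Begin with `[CH2:5]=[N+:4]([O-:1])CC(=O)OC` and look at what sits on N4: a (methoxycarbonyl)methyl group, with O1 and C5 as the other two neighbours of that nitrogen. Its partner is `[CH:7]#[C:2]CF`, with a fluoromethyl group on C2 and a hydrogen on the terminal carbon C7. Written out, the reaction is `COC(=O)C[N+:4](=[CH2:5])[O-:1].FC[C:2]#[CH:7]>>COC(=O)C[N:4]1[CH2:5][CH:7]=[C:2](CF)[O:1]1`.

Which bonds change? C5-C7 forms and O1-C2 forms in the same step, and the reacting atoms make a ring of five atoms at the transition state. C5-N4 drops to a single bond. C7-C2, a triple bond in the drawing, stands as a double bond in the product.

What differs from member to member? Only the group on N4, and that nitrogen is bonded to both O1 and C5. You meet phenyl in `[CH2:5]=[N+:4]([O-:1])c1ccccc1`, cyclopropyl in `[CH2:5]=[N+:4]([O-:1])C1CC1` and ethyl in `[CH2:5]=[N+:4]([O-:1])CC`. Sort them as drawn: in the ethyl and (methoxycarbonyl)methyl members a methylene carbon is bonded to N4, and in the cyclopropyl and phenyl members a ring carbon is. The ester group stands on the methylene carbon of the (methoxycarbonyl)methyl member.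

What would you forecast from these drawings alone? The forecaster reasoned that the ethyl member would have the lowest barrier, with a simple saturated group leaving the dipole at its most reactive. The forecaster expected the cyclopropyl member slightly above it, since its bent ring orbitals should lend the reactant a little stabilization that would be surrendered at the transition state. The ester should drain density from the reactant, and the forecaster judged that this would put the (methoxycarbonyl)methyl member above both of those. The phenyl group should conjugate with the reactant's pi system and give up much of that at the transition state, and the forecaster expected that this would bring the highest barrier.

Before any number, one convention: energies are given in electronic energy at ωB97M-V/def2-TZVP//B3LYP-D3(BJ)/def2-SVP in the gas phase and a barrier is counted from the separated molecules, unless something else is named. How high, then, are the four barriers? The blind forecast that the barriers would rise in the order the ethyl member, the cyclopropyl member, the (methoxycarbonyl)methyl member and the phenyl member does not hold: in rising order of the barrier in electronic energy above the separated molecules at ωB97M-V/def2-TZVP//B3LYP-D3(BJ)/def2-SVP in the gas phase: the phenyl member, 6.9 kcal/mol, and the (methoxycarbonyl)methyl member, 7.5 kcal/mol, about the same; the ethyl member, 10.0 kcal/mol, and the cyclopropyl member, 10.4 kcal/mol, about the same. Across the series, the calculation gives a range of 3.5 kcal/mol between the lowest and the highest value of the barrier in electronic energy above the separated molecules at ωB97M-V/def2-TZVP//B3LYP-D3(BJ)/def2-SVP in the gas phase in the series.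

Now the transition state itself. By bond order is meant the Wiberg bond order in the IAO basis, at B3LYP-D3(BJ)/def2-SVP. Where on the path does it stand? The transition state is early in all four members.

How far have the two forming bonds come? On average the two forming bonds stand at 30% of their change in bond order at the transition state of the (methoxycarbonyl)methyl member, and on average the two forming bonds stand at 28% of their change in bond order at the transition state of the phenyl member. Turning to the other two groups, on average the two forming bonds stand at 32% of their change in bond order at the transition state of the cyclopropyl member, and on average the two forming bonds stand at 30% of their change in bond order at the transition state of the ethyl member. Bond by bond, C5-C7 stands at 34% of its change in bond order at the transition state of the phenyl member, and O1-C2 stands at 22% of its change in bond order. For the cyclopropyl group, C5-C7 stands at 38% of its change in bond order at the transition state of the cyclopropyl member, and O1-C2 stands at 25% of its change in bond order.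

How evenly do those two bonds change? The calculation reports a synchronicity of 0.83 at the transition state of the (methoxycarbonyl)methyl member and a synchronicity of 0.79 at the transition state of the phenyl member. Beside these stand a synchronicity of 0.79 at the transition state of the cyclopropyl member and a synchronicity of 0.83 at the transition state of the ethyl member.

Now for the reaction energies. In rising order of the reaction energy in electronic energy between the separate, relaxed molecules of the two sides at ωB97M-V/def2-TZVP//B3LYP-D3(BJ)/def2-SVP in the gas phase: the phenyl member, -56.6 kcal/mol, and the (methoxycarbonyl)methyl member, -55.8 kcal/mol, about the same; the cyclopropyl member, -53.5 kcal/mol, and the ethyl member, -52.9 kcal/mol, about the same. Does the reaction energy go along with the barrier here? Among the four members, in every pair that differs in both, the lower barrier in electronic energy above the separated molecules at ωB97M-V/def2-TZVP//B3LYP-D3(BJ)/def2-SVP in the gas phase goes with the lower reaction energy between the separate, relaxed molecules of the two sides.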